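In `COC[C:3](C(OC)OC)=[O+:2][BH3-:5]>>COC[C@@H:3](C(OC)OC)[O:2][BH2:5]`, the bonds to be made and broken are H5-C3, which forms, and B5-H5, which breaks. H5 leaves boron B5 and ends up on carbon C3, the carbon that carries the methoxymethyl group and the dimethoxymethyl group. C3-O2 drops to a single bond. On the left, O2 carries a positive formal charge and B5 a negative one; on the right, both atoms are neutral, and C3 is a stereocentre.

The step drawn here, read from left to right, is a hydride shift from boron to carbon in the Lewis adduct of a borane and a carbonyl compound.

The saddle point and the minima on both sides were optimised at B3LYP-D3(BJ)/def2-SVP in gas phase. Every other level here is a single point on those structures. Three questions are open. How far does each change of level shift the barrier? How high is the barrier at each level? And what is the energy of the whole step at each level?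

Unless the sentence names something else, read every energy as electronic energy at B3LYP-D3(BJ)/def2-SVP in the gas phase and every barrier as measured from the reactant at its lowest located minimum.

Take the shifts, beginning with a change of basis set alone: going from B3LYP-D3(BJ)/def2-SVP to B3LYP-D3(BJ)/6-31G(d)//B3LYP-D3(BJ)/def2-SVP, in electronic energy in the gas phase, moves the barrier, counted from the reactant at its lowest located minimum, by 0.8 kcal/mol: the two values count as about the same. The next level keeps that basis set and brings in another functional: going from B3LYP-D3(BJ)/def2-SVP to M06-2X/6-31G(d)//B3LYP-D3(BJ)/def2-SVP, in electronic energy in the gas phase, moves the barrier, counted from the reactant at its lowest located minimum, by 0.9 kcal/mol: the two values count as about the same. The remaining level brings in a third functional and a third basis set: going from B3LYP-D3(BJ)/def2-SVP to PBE0-D3(BJ)/def2-TZVP//B3LYP-D3(BJ)/def2-SVP, in electronic energy in the gas phase, moves the barrier, counted from the reactant at its lowest located minimum, by 0.5 kcal/mol: the two values count as about the same.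

How high, then, is the barrier itself? The passage of H5 from B5 to C3 costs a 14.7 kcal/mol barrier at B3LYP-D3(BJ)/def2-SVP in the gas phase, in electronic energy, above the reactant at its lowest located minimum. The first single point carries a 13.9 kcal/mol barrier at B3LYP-D3(BJ)/6-31G(d)//B3LYP-D3(BJ)/def2-SVP in the gas phase, in electronic energy, above the reactant at its lowest located minimum. The second comes to a 13.8 kcal/mol barrier at M06-2X/6-31G(d)//B3LYP-D3(BJ)/def2-SVP in the gas phase, in electronic energy, above the reactant at its lowest located minimum. The third has a 14.2 kcal/mol barrier at PBE0-D3(BJ)/def2-TZVP//B3LYP-D3(BJ)/def2-SVP in the gas phase, in electronic energy, above the reactant at its lowest located minimum.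

What of the step as a whole, from the adduct on the left to the product on the right? Taking the levels in the same order, the calculation finds a -40.6 kcal/mol reaction energy at B3LYP-D3(BJ)/def2-SVP in the gas phase, in electronic energy, between the reactant and the product, each at its lowest located minimum, and then a -39.7 kcal/mol reaction energy at B3LYP-D3(BJ)/6-31G(d)//B3LYP-D3(BJ)/def2-SVP in the gas phase, in electronic energy, between the reactant and the product, each at its lowest located minimum. The remaining two single points carry a -43.1 kcal/mol reaction energy at M06-2X/6-31G(d)//B3LYP-D3(BJ)/def2-SVP in the gas phase, in electronic energy, between the reactant and the product, each at its lowest located minimum and a -40.0 kcal/mol reaction energy at PBE0-D3(BJ)/def2-TZVP//B3LYP-D3(BJ)/def2-SVP in the gas phase, in electronic energy, between the reactant and the product, each at its lowest located minimum.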